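Student: How high is the barrier for losing dihydrogen from this N-methyl aziridine, and what does the transition state look like?

Let us begin with what a forecaster could see before any number existed. It had the drawn structures, the list of bonds that change, and the question; it had no energy and no distance. The reactant is `CC[C@H]1[CH2:8][N:7]1[CH3:6]`, a three-membered ring of one nitrogen and two carbons, with an ethyl group on one ring carbon and a methyl group on N7. Written with labels, the step is `CC[C@@H]1[N:7]([CH3:6])[CH2:8]1>>CC[C@@H]1[N+:7]([CH2-:6])=[CH:8]1.[H][H]`. One hydrogen, H6, sits on the methyl carbon C6. The other, H8, sits on the ring carbon C8. C6-H6 breaks, C8-H8 breaks, and H8-H6 forms, so dihydrogen leaves. What remains is `[CH2-:6][N+:7]1=[CH:8][C@@H]1CC`, drawn with a positive N7 doubly bonded to C8 and a negative C6.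

From these drawings the forecaster reasoned that nothing makes the step easy. It argued that two strong bonds to hydrogen are given up at once, and that only one new bond pays for them. The forecaster thought the charge-separated product would lie high in energy. A barrier beyond ordinary thermal reach was therefore expected. On the geometry, the forecaster pictured H8 leaving C8 like a hydride, and it pictured H6 leaving C6 like a proton. It reasoned that the hydride-like departure should be less advanced at the saddle point than the proton-like one. C6-H6 was therefore expected to be somewhat longer than C8-H8, with both stretched. The forecaster held that a step so costly in energy should have a transition state resembling the products.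

Now to what the calculation gives, geometry to begin with. The two bonds to hydrogen start out as C6-H6 at 1.11 Å at the reactant end of the path and C8-H8 at 1.10 Å. In the transition state the reacting atoms form a ring of five atoms, and the calculation finds H8-H6 at 0.91 Å and C6-H6 at 1.89 Å and C8-H8 at 1.70 Å at the transition state. For reference, the free dihydrogen has H8-H6 at 0.77 Å at the product end of the path. The saddle point carries a single imaginary frequency of 752i cm-1.

How far have the bonds come by then? A word on the bookkeeping: the charges are IAO charges and the bond orders are of Wiberg's kind, in the IAO basis, at B3LYP-D3(BJ)/def2-SVP. By that count, the three forming and breaking bonds have made 70% of their change in bond order on average at the transition state. The calculation also gives N7-C6 with a bond order of 1.38. As for the course of the reaction, the path has a single stage.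

For the energies a convention is needed: the level is ωB97M-V/def2-TZVP//B3LYP-D3(BJ)/def2-SVP in the gas phase and the energies are given in electronic energy, unless something else is named; a barrier is counted from the minimum at the reactant end of the path. The calculation gives an 89.0 kcal/mol barrier in electronic energy above the minimum at the reactant end of the path at ωB97M-V/def2-TZVP//B3LYP-D3(BJ)/def2-SVP in the gas phase. The products are reached with a reaction energy of 74.6 kcal/mol in electronic energy between the minima at the two ends of the path at ωB97M-V/def2-TZVP//B3LYP-D3(BJ)/def2-SVP in the gas phase.

That leaves the guesses, taken one by one. On the height of the climb, the blind forecast of 102.0 kcal/mol for the barrier in electronic energy above the minimum at the reactant end of the path at ωB97M-V/def2-TZVP//B3LYP-D3(BJ)/def2-SVP in the gas phase came out 13.0 kcal/mol too high. On the methyl side, the blind forecast of 1.50 Å for C6-H6 at the transition state came out 0.39 Å too short. On the ring side, the forecast of 1.45 Å for C8-H8 came out 0.25 Å too short. On the place of the saddle point along the path, the blind forecast that the transition state would be late holds: the saddle point is late.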